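When this open chain closes to a ring, how much of the new bond exists at the transition state? The step as drawn is `COC(OC)/[C:7]([CH-:6][N+:4]#[C:2]C)=[N:1]\C>>COC(OC)[c:7]1[cH:6][n:4][c:2](C)[n:1]1C`. As drawn, from left to right, this step is a ring closure of a C-imidoyl nitrile ylide to an imidazole.

Read the left-hand structure along the chain. C2 carries a methyl group and is joined by a triple bond to N4, which bears a formal positive charge. N4 is bonded to C6, a carbon with one hydrogen and a formal negative charge. C6 is bonded to C7, which holds the dimethoxymethyl group and a double bond to N1, and N1 carries the second methyl group. The product on the right is drawn with a five-membered ring. One bond has to form, C2-N1, between the two atoms that bear the methyl groups. The dimethoxymethyl group stays on C7, next to N1. In the drawn ring C2-N4 drops from a triple to a double bond, C7-N1 drops to a single bond and C6-C7 gains double-bond character.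

How close must C2 and N1 come to reach the top of the path? What has happened by then to the triple bond C2-N4 and to the two bonds on C7? Does either end of the new bond change its charge?

The optimised saddle point has a C2-N1 distance of 2.63 Å at the transition state, and the path ends with a C2-N1 distance of 1.38 Å at the product end of the path. For the bonding, by bond order is meant the Wiberg bond order in the IAO basis, by charge the IAO charge, at B3LYP-D3(BJ)/def2-SVP. The calculation finds a C2-N1 bond order of 0.18 at the transition state, and C2-N1 has made 8% of its change in bond order. The neighbouring bonds at this point stand at a C2-N4 bond order of 2.09, a C7-N1 bond order of 1.71 and a C6-C7 bond order of 1.16. Where between reactant and product does this point lie? The transition state is early.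

Now the two ends of the new bond. The carbon end has a charge of 0.03 e on C2 at the reactant end of the path and a charge of 0.08 e on C2 at the transition state. The nitrogen end has a charge of -0.32 e on N1 at the reactant end of the path and a charge of -0.33 e on N1 at the transition state.

How high is the climb to this point? Here barriers are counted from the reactant at its lowest located minimum; unless something else is named they are given in electronic energy, in the gas phase, at ωB97M-V/def2-TZVP//B3LYP-D3(BJ)/def2-SVP. The calculation gives a barrier in electronic energy above the reactant at its lowest located minimum at ωB97M-V/def2-TZVP//B3LYP-D3(BJ)/def2-SVP in the gas phase that comes to 0.8 kcal/mol. Where does the step end? Its end point comes with a reaction energy of -70.2 kcal/mol in electronic energy between the separate, relaxed molecules of the two sides at ωB97M-V/def2-TZVP//B3LYP-D3(BJ)/def2-SVP in the gas phase.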